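`C/[C:2]([CH3:7])=[CH:1]/[CH-:10][N+:6]#[C:5]c1ccco1`

H7-C5 has to form and H7-C7 has to break in `C/[C:2]([CH3:7])=[CH:1]/[CH-:10][N+:6]#[C:5]c1ccco1>>C[C:2](=[CH2:7])/[CH:1]=[CH:10]\[N:6]=[CH:5]\c1ccco1`. The step drawn here, read from left to right, is a [1,6] shift of hydrogen from a methyl group, cis to the dipole on the far carbon of the vinyl group, to the nitrile carbon of a C-vinyl nitrile ylide, giving a 2-azatriene. I read the left side now. C7 is a methyl carbon on C2. C2 is double-bonded to C1, and C1 is joined to C10, which carries the formal negative charge. N6 carries the formal positive charge and is triple-bonded to C5. C5 bears the furan ring, a ring of five atoms with one oxygen.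

Now the right side. The former H7 is bonded to C5, and C7 is a methylene end. The formal charges are gone. C7-C2 rises to a double bond. C1-C10 rises to a double bond. C2-C1 drops to a single bond. The carbon-nitrogen triple bond at C5 has become a double bond. So one hydrogen travels from C7 to C5, and the double bonds shift along the chain.

How high is the climb for that hydrogen? From which point do I count it? Does the number stay put when I change the level on the same structures?

I fix my terms now: here the level is ωB97M-V/def2-TZVP//B3LYP-D3(BJ)/def2-SVP in the gas phase, energies are told in electronic energy and a barrier is measured from the reactant at its lowest located minimum, save where something else is named. I commit to this as my reference: the step faces a barrier that comes to 16.5 kcal/mol above the reactant at its lowest located minimum, in electronic energy at ωB97M-V/def2-TZVP//B3LYP-D3(BJ)/def2-SVP in the gas phase.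

That is one zero. The minimum at the reactant end of the path is a starting point of its own. Counted from there, the step has a barrier that comes to 13.8 kcal/mol above the minimum at the reactant end of the path, in electronic energy at ωB97M-V/def2-TZVP//B3LYP-D3(BJ)/def2-SVP in the gas phase.

Next I leave the structures alone and change only the level. Keeping the structures of the saddle point and of the minima on both sides as B3LYP-D3(BJ)/def2-SVP gave them, the barrier in electronic energy above the reactant at its lowest located minimum in the gas phase is 13.4 kcal/mol at B3LYP-D3(BJ)/def2-SVP, 16.3 kcal/mol at B3LYP/6-31G(d), 13.7 kcal/mol at B3LYP-D3(BJ)/6-31G(d), 13.2 kcal/mol at PBE0-D3(BJ)/def2-TZVP and 16.5 kcal/mol at ωB97M-V/def2-TZVP.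

I set each one against the level of the geometry, one at a time. From B3LYP-D3(BJ)/def2-SVP to B3LYP/6-31G(d)//B3LYP-D3(BJ)/def2-SVP the barrier, counted from the reactant at its lowest located minimum, rises by 2.9 kcal/mol; both barriers are in electronic energy in the gas phase. Next, from B3LYP-D3(BJ)/def2-SVP to B3LYP-D3(BJ)/6-31G(d)//B3LYP-D3(BJ)/def2-SVP the barrier, counted from the reactant at its lowest located minimum, moves by 0.3 kcal/mol: the two values count as about the same; both barriers are in electronic energy in the gas phase. Then, from B3LYP-D3(BJ)/def2-SVP to PBE0-D3(BJ)/def2-TZVP//B3LYP-D3(BJ)/def2-SVP the barrier, counted from the reactant at its lowest located minimum, moves by 0.2 kcal/mol: the two values count as about the same; both barriers are in electronic energy in the gas phase.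

I turn to where the step leads, the product on the right. The step shows a reaction energy of -16.6 kcal/mol between the minima at the two ends of the path, in electronic energy at B3LYP-D3(BJ)/def2-SVP in the gas phase. It also shows a reaction energy of -21.8 kcal/mol between the minima at the two ends of the path, in electronic energy at ωB97M-V/def2-TZVP//B3LYP-D3(BJ)/def2-SVP in the gas phase.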